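`[CH:6]#[CH:1].C1CC1O[BH:2]OC1CC1>>C1CC1O[B:2](OC1CC1)[CH:6]=[CH2:1]`

`[CH:6]#[CH:1].CC(=O)OCO[BH:2]OCOC(C)=O>>CC(=O)OCO[B:2](OCOC(C)=O)[CH:6]=[CH2:1]`

The two reactions shown share their class: either one, taken from left to right as drawn, is a hydroboration of an alkyne by a free monomeric borane, boron and hydrogen adding to one side over four centres.

The cyclopropyl member and the acetoxymethyl member differ in a single group: each of the two oxygen atoms on B2 carries a cyclopropyl group in the cyclopropyl member and an acetoxymethyl group in the acetoxymethyl member. The left-hand side of each reaction has two separate molecules: the alkyne, with its carbon atoms C6 and C1, and the borane, in which B2 carries H2 and the two oxygen atoms. The right-hand side has one molecule, an alkene in which C6 carries the boron atom and C1 carries the former H2. For both members, C6-B2 and C1-H2 are the two bonds present on the right-hand side and absent on the left-hand side, and B2-H2 is gone. C6-C1 is drawn as a triple bond on the left-hand side and as a double bond on the right-hand side. The changed group stands on none of the atoms B2, C6, C1 and H2. It is attached to an oxygen atom next to B2, one atom removed from B2, on each side of each reaction. In the cyclopropyl member, that oxygen atom is bonded to a carbon atom of the three-membered ring. In the acetoxymethyl member, it is bonded to a methylene carbon, which in turn is bonded to the single-bonded oxygen atom of an acetate ester.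

What is compared throughout is the electronic reaction energy in the gas phase; which member has the lower, that is the more negative, reaction energy is said only for differences above 1.0 kcal/mol; both reaction energies are defined alike: the difference between the separate, relaxed molecules of the two sides, with the left-hand side subtracted; the same structures, those optimised at B3LYP-D3(BJ)/def2-SVP, are used at both levels. At M06-2X/def2-TZVP, -48.3 kcal/mol is computed as the reaction energy of the cyclopropyl member, -47.1 kcal/mol as that of the acetoxymethyl member; the difference comes to 1.2 kcal/mol, and the lower value belongs to the cyclopropyl member. The reaction energies at ωB97M-V/def2-TZVP are -49.8 kcal/mol (the cyclopropyl member) and -48.5 kcal/mol (the acetoxymethyl member); the difference comes to 1.3 kcal/mol, and the lower value belongs to the cyclopropyl member. The difference, the acetoxymethyl member's reaction energy less the cyclopropyl member's, is itself a reaction energy: that of a formal exchange, the acetoxymethyl member's reaction run forwards and the cyclopropyl member's run backwards. The shifts from M06-2X/def2-TZVP to ωB97M-V/def2-TZVP are -1.5 kcal/mol (the cyclopropyl member) and -1.4 kcal/mol (the acetoxymethyl member); the difference reads +1.2 kcal/mol at M06-2X/def2-TZVP and +1.3 kcal/mol at ωB97M-V/def2-TZVP and so changes by 0.1 kcal/mol. Within the class (75 counted pairs from 50 reactions), by size, reaction energies shift by 1.8 kcal/mol in the median and differences change by 0.2 kcal/mol; eight in ten differences change by no more than 0.4 kcal/mol; of 49 pairs with a lower member at M06-2X/def2-TZVP, that member is still the lower at ωB97M-V/def2-TZVP in 49, the other one in none, and the call is too close in none; this pair was itself counted. For one more pair from the class, estimate the difference at ωB97M-V/def2-TZVP by the one at M06-2X/def2-TZVP; eight times out of ten the two lie within 0.4 kcal/mol; in 49 of the 49 ranked pairs the lower member stays the same; for a single reaction energy the median shift is 1.8 kcal/mol, two times the difference's 0.2 kcal/mol or more; agreement between the two settings is counted; the accuracy of either level is a separate matter. Held against that rule, this pair's difference changes by 0.1 kcal/mol, within the rule's 0.4 kcal/mol; the cyclopropyl member stays the lower member, at M06-2X/def2-TZVP and at ωB97M-V/def2-TZVP.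

How often such an estimate holds was counted on some computed cases of the class; for further cases it may hold less often.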